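Notes to self: start with what sits on the reacting atoms as drawn: `CC(=O)[N-:1]/[N+:4](C)=[N:2]/C.C1CC1[CH:7]=[CH2:9]>>CC(=O)[N:1]1[N:4](C)[N:2](C)[CH2:9][C@@H:7]1C1CC1`. As drawn, from left to right, this step is a 1,3-dipolar cycloaddition of an azimine to an alkene.

The azimine `CC(=O)[N-:1]/[N+:4](C)=[N:2]/C` is an open chain of three nitrogens, N1, N4 and N2. N1, at one end, carries an acetyl group and the formal negative charge, and the carbonyl carbon of that group is bonded straight to it. N4, in the middle, carries a methyl group and the formal positive charge. N2, at the other end, carries a methyl group and is double-bonded to N4. Every nitrogen of the chain has a carbon substituent, and none has a hydrogen.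

The alkene `C1CC1[CH:7]=[CH2:9]` has two different ends. C9 is a bare methylene end with two hydrogens. C7 bears one hydrogen and a cyclopropyl group, attached directly. The three-membered ring is a neighbour of the reacting carbon and stays intact as drawn.

Now the bond changes. N2-C9 forms, joining the methyl-bearing end of the chain to the methylene end of the alkene. N1-C7 forms, joining the acetyl-bearing nitrogen to the cyclopropyl-bearing carbon. N2-N4 drops to a single bond, and C9-C7 drops to a single bond. The transition state of this step is the endo one.

The product `CC(=O)[N:1]1[N:4](C)[N:2](C)[CH2:9][C@@H:7]1C1CC1` has a new five-membered ring of three nitrogens in a row and two carbons, with the formal charges gone. C7 is now a stereocentre, drawn as a single configuration, and C9 is a ring methylene.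

Geometries from B3LYP-D3(BJ)/def2-SVP; on them electronic energies in the gas phase, barriers from the separated molecules. -0.5 kcal/mol: by so much this step's barrier moves from M06-2X/def2-TZVP, 13.3 kcal/mol, to ωB97M-V/def2-TZVP, 12.8 kcal/mol. Among the 154 steps of its class computed alike the median move is -0.6 kcal/mol; between -1.4 kcal/mol and +0.2 kcal/mol lie eight of ten: this step lies inside that span. The barrier at M06-2X/def2-TZVP with the class's median added came within 0.8 kcal/mol of the barrier at ωB97M-V/def2-TZVP in eight of ten or more of these steps: allow for as much on a next step of the class. For this step the sum is 12.7 kcal/mol and the barrier at ωB97M-V/def2-TZVP 12.8 kcal/mol: 0.1 kcal/mol apart, within the allowance.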